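Question: what happens to the bonds in `C/[N:9]=[CH:6]/[O:3][C:7](=O)c1ccc(C(F)(F)F)cc1>>C[N:9]([CH:6]=[O:3])[C:7](=O)c1ccc(C(F)(F)F)cc1`, and how high is the barrier of this step?

Answer: start with the reacting atoms of the left-hand structure. N9 carries a methyl group and is doubly bonded to C6. C6 carries one hydrogen and the oxygen O3. O3 is singly bonded on its other side to C7, the carbon of a carbonyl group. C7 carries a benzene ring, and this six-membered ring bears a trifluoromethyl group at the position opposite C7. Neither structure carries a formal charge.

Now the right-hand structure. N9 is bonded to three carbons: the methyl carbon, C6 and C7. C6 keeps its hydrogen and is doubly bonded to O3, so it has become a formyl carbon. C7 keeps its carbonyl oxygen and its ring. The aroyl group has therefore moved from O3 to N9, and the product is an imide. O3 and N9 both sit on C6, so the group passes between two atoms that share one neighbour.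

Counted in electron pairs, the lone pair on N9 goes into the new N9-C7 bond. The O3-C7 bond breaks, and its pair goes into the new double bond between C6 and O3. The other pair of the double bond between C6 and N9 stays on N9 as its lone pair in the product. One bond forms, one breaks and two change order in the same step.

No structure was relaxed in a solvent: each number there rests on single points at the gas-phase geometries and is set against the gas phase; energies are electronic, at B3LYP-D3(BJ)/def2-SVP, the barrier counted from the minimum at the reactant end of the path; 0.5 kcal/mol or less counts as about the same.

For this step the calculation finds a barrier of 20.5 kcal/mol in the gas phase.

In the conductor-like model acetonitrile lowers the barrier by 0.8 kcal/mol and toluene lowers it by 0.4 kcal/mol: the second counts as about the same as in the gas phase.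

In SMD acetonitrile lowers the barrier by 0.9 kcal/mol and toluene lowers it by 0.9 kcal/mol.

The conductor-like model and SMD lie within 0.5 kcal/mol of each other in the barrier, for each solvent.

Charges are IAO charges.

The labelled atoms are N9, the nitrogen with the methyl group; C6, the carbon with the hydrogen; O3, the oxygen on C6; and C7, the carbonyl carbon bearing the ring; at them N9-C7 forms, O3-C7 breaks, C6-O3 rises to a double bond and C6-N9 drops to a single bond.

Signs aside, the labelled atoms bear about as much charge at the transition state as at the reactant end of the path.

In every 100 steps computed alike whose labelled atoms bear about as much charge, signs aside, at the transition state, acetonitrile in the conductor-like model lowers the barrier in 46, raises it in 18 and leaves it about the same in 36: this step belongs to the 46 with the lower barrier; in SMD acetonitrile lowers this step's barrier.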